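`O=[C:11]1[O:6][C@@H:8]2[CH:4]=[CH:1][C@@:9]1(F)[CH:10]=[CH:2]2>>O=[C:11]=[O:6].F[c:9]1[cH:1][cH:4][cH:8][cH:2][cH:10]1`

`CS[C:2]1=[CH:10][C@@:9]2(F)[C:11](=O)[O:6][C@@H:8]1[CH:4]=[CH:1]2>>O=[C:11]=[O:6].CS[c:2]1[cH:8][cH:4][cH:1][c:9](F)[cH:10]1`

One class holds both reactions shown: taken from left to right as drawn, either one is a retro-Diels-Alder loss of carbon dioxide from the bicyclic adduct of a 2-pyrone and an alkyne.

Both left-hand sides share one bicyclic skeleton: the bridgeheads C8 and C9 are linked by three two-atom bridges, namely O6 and C11, C4 and C1, and C2 and C10. C11 is a carbonyl carbon, C9 bears the fluorine and C8 a hydrogen. Each right-hand side holds two molecules: carbon dioxide, made up of C11, O6 and the carbonyl oxygen, and a benzene ring built from C9, C1, C4, C8, C2 and C10. Two bonds break, C9-C11 and C8-O6, and no bond joins atoms that were unbonded on the left. O6-C11 rises to a double bond. C9-C1, C9-C10, C4-C8 and C8-C2 gain double-bond character, while C1-C4 and C10-C2, drawn as isolated double bonds on the left, become bonds of the benzene ring. The changed group stands on C2: the hydrogen member carries a hydrogen there, the methylthio member a methylthio group. On the left, C2 belongs to neither broken bond; it is bonded to C8, so the group sits next to an atom that loses a bond, and C10 lies between C2 and C9. On the right, the group stands on the benzene ring, with C2 again next to C8 and C10 between C2 and the fluorine-bearing C9.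

Lower means more negative or less positive, and a lower member is named only where the two differ by more than 1.0 kcal/mol; either member's reaction energy is a difference between the separate, relaxed molecules of the two sides: right-hand side less left-hand side; neither the kind of energy nor the medium changes: each number is an electronic reaction energy in the gas phase; the same structures, those optimised at B3LYP-D3(BJ)/def2-SVP, are used at both levels. At B3LYP/def2-SVP the reaction energy of the hydrogen member is -58.8 kcal/mol and that of the methylthio member -55.4 kcal/mol: a difference of 3.4 kcal/mol, and the hydrogen member lies lower. For the reaction energy at B3LYP-D3(BJ)/def2-SVP the calculation returns -53.5 kcal/mol for the hydrogen member and -49.9 kcal/mol for the methylthio member; the difference comes to 3.6 kcal/mol, and the lower value belongs to the hydrogen member. The methylthio member's reaction energy less the hydrogen member's equals the energy of an exchange on paper, in which the methylthio member's reaction runs forwards and the hydrogen member's backwards. The step from B3LYP/def2-SVP to B3LYP-D3(BJ)/def2-SVP changes the reaction energy of the hydrogen member by +5.3 kcal/mol and that of the methylthio member by +5.5 kcal/mol; with its sign, the difference is +3.4 kcal/mol before and +3.6 kcal/mol after the change, 0.2 kcal/mol apart. Within the class (326 counted pairs from 245 reactions), a pair's difference changes by a median of 0.2 kcal/mol, against 5.8 kcal/mol for a reaction energy alone, both as sizes; in eight pairs out of ten the change is 0.4 kcal/mol or less; a lower member is named at B3LYP/def2-SVP in 248 pairs; at B3LYP-D3(BJ)/def2-SVP that member stays lower in 236, gives way in none, and the call is too close in 12; that count includes this pair. For a pair of the class that was not counted, the difference at B3LYP/def2-SVP is kept as the estimate at B3LYP-D3(BJ)/def2-SVP, with 0.4 kcal/mol either way covering eight cases out of ten; of the 248 ranked pairs the ranking survives in 236; single reaction energies are shifted at least twice as much, 5.8 kcal/mol against 0.2 kcal/mol in the median; whether either level is right in itself, these counts do not say. Held against that rule, this pair's difference changes by 0.2 kcal/mol, within the rule's 0.4 kcal/mol; the hydrogen member stays the lower member, at B3LYP/def2-SVP and at B3LYP-D3(BJ)/def2-SVP.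

How often such an estimate holds was counted on some computed cases of the class; for further cases it may hold less often.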